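The drawing on the table is `CC[C:9](=[O:2])[SiH2:3]C>>CC[C:9][O:2][SiH2:3]C`. The forecaster thought straight away that silicon would bind oxygen much more strongly than carbon. The step drawn here, read from left to right, is a 1,2-shift of silicon from carbon to oxygen in an acylsilane. Read plainly, the left side has C9 carrying the ethyl group, double-bonded to O2 and holding Si3, which also bears a methyl group and two hydrogens. On the right side, Si3-O2 forms and Si3-C9 breaks, C9-O2 drops to a single bond, and C9 is left with two neighbours, the ethyl carbon and O2.

The forecaster reasoned that the strong silicon-oxygen bond would make the shift feasible. The forecaster judged that the carbene on the right would be a high-energy species. It reasoned that the step would therefore run uphill. It argued that an uphill step would put the transition state close to the product in energy and in geometry. The forecaster expected a late transition state. The Si3-C9 bond should be stretched well past its normal length there. Si3-O2 should be nearly formed there, only slightly longer than in the product. The forecaster argued that the barrier would have to pay for breaking the carbonyl pi bond. It expected the concurrent formation of the silicon-oxygen bond to keep the cost below that of a simple homolysis. The forecaster inferred a figure for the barrier from these two considerations.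

Now the computed structures. The path runs in one stage. Take the bond that goes. The reactant `CC[C:9](=[O:2])[SiH2:3]C` holds an Si3-C9 distance of 1.95 Å at the reactant end of the path. The saddle point holds an Si3-C9 distance of 2.07 Å at the transition state, and the forecast of 2.25 Å for Si3-C9 turned out 0.18 Å too long. Take the bond that comes in its place. The product `CC[C:9][O:2][SiH2:3]C` holds an Si3-O2 distance of 1.74 Å at the product end of the path. In the optimised saddle point stands an Si3-O2 distance of 1.83 Å at the transition state; the forecast of 1.82 Å for Si3-O2 turned out 0.01 Å too short, which counts as a hit.

Energies come next. The setting, unless another is named: free energy (low modes after Grimme, 1 atm), ωB97M-V/def2-TZVP//B3LYP-D3(BJ)/def2-SVP, the gas phase, with a barrier measured from the minimum at the reactant end of the path. The two ends of the path are separated by a reaction energy of 26.5 kcal/mol between the minima at the two ends of the path, in free energy (low modes after Grimme, 1 atm) at ωB97M-V/def2-TZVP//B3LYP-D3(BJ)/def2-SVP in the gas phase. Does a surrounding medium move the climb? At B3LYP-D3(BJ)/def2-SVP, in electronic energy, the SMD (solvation model based on density) continuum model of acetonitrile in place of the gas phase moves the barrier, counted from the minimum at the reactant end of the path, by 0.3 kcal/mol: the two values count as about the same. Alongside that, at B3LYP-D3(BJ)/def2-SVP, in electronic energy, the SMD (solvation model based on density) continuum model of toluene in place of the gas phase moves the barrier, counted from the minimum at the reactant end of the path, by 0.4 kcal/mol: the two values count as about the same. Now the height of the climb itself, as the calculation has it. Keeping the structures of the saddle point and of the minima on both sides as B3LYP-D3(BJ)/def2-SVP gave them, the barrier in free energy (low modes after Grimme, 1 atm) above the minimum at the reactant end of the path in the gas phase is 36.7 kcal/mol at B3LYP-D3(BJ)/def2-SVP, 34.2 kcal/mol at B3LYP/6-31G(d), 32.4 kcal/mol at M06-2X/6-31G(d), 29.9 kcal/mol at M06-2X/def2-TZVP and 29.7 kcal/mol at ωB97M-V/def2-TZVP. The blind forecast of 31.0 kcal/mol for the barrier in free energy (low modes after Grimme, 1 atm) above the minimum at the reactant end of the path at ωB97M-V/def2-TZVP//B3LYP-D3(BJ)/def2-SVP in the gas phase turned out 1.3 kcal/mol too high, which counts as a hit.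

That leaves the look of the transition state, and this needs a word on terms. By bond order is meant the Wiberg bond order in the IAO basis, by charge the IAO charge, at B3LYP-D3(BJ)/def2-SVP. The saddle point carries an Si3-O2 bond order of 0.46 at the transition state and an Si3-C9 bond order of 0.45, next to a C9-O2 bond order of 1.58. On silicon the reactant has a charge of 0.71 e on Si3 at the reactant end of the path and the saddle point a charge of 0.96 e on Si3 at the transition state. On oxygen the reactant has a charge of -0.39 e on O2 at the reactant end of the path and the saddle point a charge of -0.46 e on O2 at the transition state. For the carbon the pair is a charge of 0.14 e on C9 at the reactant end of the path and a charge of 0.05 e on C9 at the transition state. How far have the bonds come? Si3-O2 stands at 64% of its change in bond order, and Si3-C9 stands at 52% of its change in bond order. The two forming and breaking bonds have made 58% of their change in bond order on average, with a synchronicity of 0.89 at the transition state. The blind forecast that the transition state would be late does not hold: the transition state is central.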